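Question: for the addition of `[O-:1][N+:8]#[C:5]c1ccc(F)cc1` to `[CH2:7]=[CH:4]SC`, what does the barrier of this one saddle point amount to, depending on the kind of energy and on the starting point of the count?

The reacting atoms O1, N8, C5, C7 and C4 form a ring of five atoms at the transition state. C5-C7 forms and O1-C4 forms. C5-N8 drops to a double bond and C7-C4 drops to a single bond. The product is `CS[C@H:4]1[CH2:7][C:5](c2ccc(F)cc2)=[N:8][O:1]1`, in which the methylthio group stands on C4, next to O1, and the fluorophenyl group stands on C5. How high is the climb, and from where is it counted?

A convention comes before any number: the level is ωB97M-V/def2-TZVP//B3LYP-D3(BJ)/def2-SVP in the gas phase and the energies are given in electronic energy, unless something else is named; a barrier is counted from the separated molecules. Under this convention the calculation gives a barrier in electronic energy above the separated molecules at ωB97M-V/def2-TZVP//B3LYP-D3(BJ)/def2-SVP in the gas phase that comes to 11.2 kcal/mol.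

Now the kinds of energy. Zero-point energy is the vibrational energy that a molecule keeps even in its lowest vibrational state. With it included, the saddle point has a barrier in electronic energy with zero-point energy above the separated molecules at ωB97M-V/def2-TZVP//B3LYP-D3(BJ)/def2-SVP in the gas phase that comes to 12.2 kcal/mol. Next comes the thermal step, with a barrier in enthalpy above the separated molecules at ωB97M-V/def2-TZVP//B3LYP-D3(BJ)/def2-SVP in the gas phase that comes to 11.7 kcal/mol. What does the free energy do? The harmonic treatment yields a barrier in free energy (harmonic, 1 atm) above the separated molecules at ωB97M-V/def2-TZVP//B3LYP-D3(BJ)/def2-SVP in the gas phase that comes to 24.5 kcal/mol. Treating the low modes differently leads to a barrier in free energy (low modes after Grimme, 1 atm) above the separated molecules at ωB97M-V/def2-TZVP//B3LYP-D3(BJ)/def2-SVP in the gas phase that comes to 25.2 kcal/mol. Changing the standard state as well leaves a barrier in free energy (low modes after Grimme, 1 M) above the separated molecules at ωB97M-V/def2-TZVP//B3LYP-D3(BJ)/def2-SVP in the gas phase that comes to 23.3 kcal/mol.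

Now the starting point. How high is the same saddle point when the count begins where the two partners have already met? The computed answer is a barrier in electronic energy above the complex of the two partners at ωB97M-V/def2-TZVP//B3LYP-D3(BJ)/def2-SVP in the gas phase that comes to 17.9 kcal/mol. For the same zero, the optimised structures and their frequencies lead to a barrier in free energy (low modes after Grimme, 1 atm) above the complex of the two partners at ωB97M-V/def2-TZVP//B3LYP-D3(BJ)/def2-SVP in the gas phase that comes to 19.0 kcal/mol. How far apart do the two zeros lie where the geometry itself was optimised? There, counted from the complex of the two partners the barrier in electronic energy at B3LYP-D3(BJ)/def2-SVP in the gas phase is 9.2 kcal/mol higher than counted from the separated molecules. One caution: in a basis of this size each partner borrows the other's basis functions once the two are close, which lowers the complex and the transition state by a few kcal/mol against the separated molecules (basis-set superposition).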